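Faced with `Cn1cc(NC(=O)[C:1](Br)=[CH2:5])cc1C(=O)Nc1ccccc1.C[CH:2]C>>Cn1cc(NC(=O)[C:1](Br)[CH2:5][CH:2](C)C)cc1C(=O)Nc1ccccc1`, the forecaster reasoned that the isopropyl radical should be nucleophilic, its two methyl groups donating into the singly occupied orbital. Read left to right, it is an addition of a carbon radical to the methylene end of an alkene that bears a carbonyl group. The forecaster judged the alkene to be electron-poor, with the amide carbonyl and the bromine on C1 lowering the pi-antibonding level. It reasoned that the electron-rich pyrrole on the amide nitrogen would offset this only slightly, and that the polar match would favour addition. The forecaster expected the radical formed at C1 to be well stabilised by the carbonyl and by the bromine. It argued that gaining a strong sigma bond at the cost of a pi bond should make the step clearly exothermic. The forecaster assumed that dispersion attraction between the radical and the large substrate would offset part of the cost of distorting the alkene, and that no zero-point or entropy terms would add to an electronic barrier. It concluded that these factors should give an easy addition and an early transition state. The forecaster pictured the forming C5-C2 bond as long, well beyond a normal single bond. It reasoned, mistakenly, that the strong activation should place the saddle point slightly later than in other additions of this kind; by the usual rule, strong activation makes a saddle point earlier. OrbMol v2, a neural network potential, gave the numbers.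

As drawn, C5 is the methylene carbon and C1 bears the bromine and the amide carbonyl. C5-C2 forms and C5-C1 drops to a single bond, while the bromine stays on C1. Numbers mean electronic energy, gas phase, with barriers from the separated molecules, where nothing else is named. For the step as a whole the calculation has a -34.4 kcal/mol reaction energy between the separate, relaxed molecules of the two sides. Only one starting conformer was followed. The saddle point has a barrier that comes to 4.1 kcal/mol above the complex of the two partners. Counted from the complex of the two partners the barrier is 5.5 kcal/mol higher than counted from the separated molecules. The second figure for the saddle point is a barrier that comes to -1.4 kcal/mol above the separated molecules; the blind forecast of 3.0 kcal/mol for the barrier above the separated molecules was 4.4 kcal/mol too high. The minus sign means that the saddle point lies below the separated molecules, which first bind to the complex. One correction fitted to DFT is in the numbers, the separated reactants raised by four tenths of a kcal/mol.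

Turning to the geometry, the optimised structures have C5-C1 at 1.32 Å at the reactant end of the path, C5-C1 at 1.34 Å at the transition state and C5-C1 at 1.48 Å at the product end of the path. The product has C5-C2 at 1.55 Å. The transition state has C5-C2 at 2.38 Å at the transition state; the forecast of 2.33 Å for C5-C2 was 0.05 Å too short, which counts as a hit. The potential's model is ωB97M-V/def2-TZVPD.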